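Notes to self on this step. Start with what sits on the reacting atoms in `COC(=O)c1cccc([C:9]#[N+:8][S-:7])c1.[CH2:3]=[CH2:6]>>COC(=O)c1cccc([C:9]2=[N:8][S:7][CH2:6][CH2:3]2)c1`. C9 carries the aryl ring, and the ester group stands meta to C9 on that ring. C9 is triply bonded to N8, which has the formal plus charge, and N8 is bonded to S7, which has the formal minus charge. On the other partner, C3 and C6 are the two methylene ends of ethylene, with only hydrogen on them.

Two bonds form, C9-C3 and S7-C6. C3-C6 drops to a single bond, and C9-N8 drops to a double bond. The product `COC(=O)c1cccc(C2=NSCC2)c1` has a five-membered ring.

As drawn, from left to right, this step is a 1,3-dipolar cycloaddition of a nitrile sulfide to an alkene.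

The forecaster reasoned that the dipole was fragile and high in energy, with a weak nitrogen-sulfur bond. It expected both frontier gaps to ethylene to be small. The forecaster assumed that ethylene would bring no penalty at either new bond. The forecaster judged that the aryl ring would temper reactivity slightly and that the meta ester would ease the barrier slightly. For the reaction energy, the forecaster reasoned that two strong new bonds would outweigh the lost pi bond of ethylene and one pi component of the triple bond. A high-energy dipole ending in a comfortable ring should make the step strongly downhill.

Now the energies. The level is ωB97M-V/def2-TZVP//B3LYP-D3(BJ)/def2-SVP in the gas phase and the energies are given in electronic energy, unless something else is named; a barrier is counted from the separated molecules. The calculation finds a barrier of 7.7 kcal/mol in electronic energy above the separated molecules at ωB97M-V/def2-TZVP//B3LYP-D3(BJ)/def2-SVP in the gas phase. The blind forecast of 9.0 kcal/mol for the barrier in electronic energy above the separated molecules at ωB97M-V/def2-TZVP//B3LYP-D3(BJ)/def2-SVP in the gas phase lies 1.3 kcal/mol over the calculated value and counts as a hit.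

The other possible zero is the complex at the reactant end of the path. Seen from there, the same saddle point carries a barrier of 11.6 kcal/mol in electronic energy above the complex of the two partners at ωB97M-V/def2-TZVP//B3LYP-D3(BJ)/def2-SVP in the gas phase. Counted from the complex of the two partners the barrier in electronic energy at B3LYP-D3(BJ)/def2-SVP in the gas phase is 5.4 kcal/mol higher than counted from the separated molecules. One caution: in a basis of this size each partner borrows the other's basis functions once the two are close, which lowers the complex and the transition state by a few kcal/mol against the separated molecules (basis-set superposition).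

Next question: what do other levels make of the same geometries? Side by side, the barrier in electronic energy above the separated molecules in the gas phase, always with the saddle point and the minima on both sides as optimised at B3LYP-D3(BJ)/def2-SVP, comes to 3.4 kcal/mol at B3LYP-D3(BJ)/def2-SVP, 10.2 kcal/mol at B3LYP/6-31G(d), 2.7 kcal/mol at PBE0-D3(BJ)/def2-SVP, 9.0 kcal/mol at ωB97X-D/def2-TZVP and 7.7 kcal/mol at ωB97M-V/def2-TZVP. Shift by shift, set against B3LYP-D3(BJ)/def2-SVP, B3LYP/6-31G(d)//B3LYP-D3(BJ)/def2-SVP raises the barrier, counted from the separated molecules, by 6.8 kcal/mol, both in electronic energy in the gas phase. Next, set against B3LYP-D3(BJ)/def2-SVP, ωB97X-D/def2-TZVP//B3LYP-D3(BJ)/def2-SVP raises the barrier, counted from the separated molecules, by 5.6 kcal/mol, both in electronic energy in the gas phase. Last, set against B3LYP-D3(BJ)/def2-SVP, PBE0-D3(BJ)/def2-SVP//B3LYP-D3(BJ)/def2-SVP moves the barrier, counted from the separated molecules, by 0.7 kcal/mol, which counts as about the same, both in electronic energy in the gas phase.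

Where does the step lead? The path ends with a -50.1 kcal/mol reaction energy in electronic energy between the minima at the two ends of the path at ωB97M-V/def2-TZVP//B3LYP-D3(BJ)/def2-SVP in the gas phase. The optimisation gives a -41.2 kcal/mol reaction energy in electronic energy between the minima at the two ends of the path at B3LYP-D3(BJ)/def2-SVP in the gas phase. The two sides show a -54.3 kcal/mol reaction energy in electronic energy between the separate, relaxed molecules of the two sides at ωB97M-V/def2-TZVP//B3LYP-D3(BJ)/def2-SVP in the gas phase. The blind forecast of -52.0 kcal/mol for the reaction energy in electronic energy between the separate, relaxed molecules of the two sides at ωB97M-V/def2-TZVP//B3LYP-D3(BJ)/def2-SVP in the gas phase lies 2.3 kcal/mol over the calculated value.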